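`C[O:2][C:4](O)(O)[C:6](C)=[CH2:3]`

Two sigma bonds trade places in this step: C3-O2 forms and C4-O2 breaks. In the reactant `C[O:2][C:4](O)(O)[C:6](C)=[CH2:3]` the methoxy oxygen O2 is attached to C4, a carbon that also carries two hydroxyl groups and is joined to C6. C6 bears a methyl group and is doubly bonded to the terminal methylene carbon C3. In the product `C[O:2][CH2:3][C:6](C)=[C:4](O)O` the same oxygen is attached to C3. C6-C3 drops to a single bond, and C4-C6 rises to a double bond. The methoxy group thus migrates from one end of a three-carbon unit to the other while the double bond shifts the opposite way. At the saddle point the reacting atoms O2, C4, C6 and C3 form a ring of four atoms. The saddle point and the minima on both sides of it were optimised at B3LYP-D3(BJ)/def2-SVP; every other level enters as a single point on those geometries.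

How high is the barrier of this migration, and by how much does the number differ when the same geometries are evaluated at another level? A convention comes before any energy: unless something else is named, an energy here is an electronic energy at B3LYP-D3(BJ)/def2-SVP in the gas phase, and a barrier is counted from the minimum at the reactant end of the path. For the methoxy shift, on the geometries optimised at B3LYP-D3(BJ)/def2-SVP, the saddle point's and those of the minima on both sides, the barrier in electronic energy above the minimum at the reactant end of the path in the gas phase comes to 59.7 kcal/mol at B3LYP-D3(BJ)/def2-SVP, 69.3 kcal/mol at M06-2X/def2-TZVP and 65.0 kcal/mol at ωB97M-V/def2-TZVP.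

What does the step cost or return between its two minima? The geometry's own level yields a 6.4 kcal/mol reaction energy in electronic energy between the minima at the two ends of the path at B3LYP-D3(BJ)/def2-SVP in the gas phase. The next level of the series gives a 7.6 kcal/mol reaction energy in electronic energy between the minima at the two ends of the path at M06-2X/def2-TZVP//B3LYP-D3(BJ)/def2-SVP in the gas phase. The remaining level leads to an 8.1 kcal/mol reaction energy in electronic energy between the minima at the two ends of the path at ωB97M-V/def2-TZVP//B3LYP-D3(BJ)/def2-SVP in the gas phase.

The shifts against the geometry's own level come in the same order of levels. Going from B3LYP-D3(BJ)/def2-SVP to M06-2X/def2-TZVP//B3LYP-D3(BJ)/def2-SVP, in electronic energy in the gas phase, raises the barrier, counted from the minimum at the reactant end of the path, by 9.6 kcal/mol. Going from B3LYP-D3(BJ)/def2-SVP to ωB97M-V/def2-TZVP//B3LYP-D3(BJ)/def2-SVP, in electronic energy in the gas phase, raises the barrier, counted from the minimum at the reactant end of the path, by 5.4 kcal/mol.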